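Student: In `C#[C:7][CH2:3][OH:4].C=C(C)[C:8](O)=[O:2]>>[O:4]=[CH2:3].C#[C:7][C:8](O)(C(=C)C)[OH:2]`, which of C7-C8, O2-H4, C3-C7 and O4-H4 are made, which are broken, and what barrier does the step have?

Tutor: This step is classed by the bonds that change in it: a carbon-carbon bond forms, a hydrogen-oxygen bond forms, a carbon-carbon bond breaks, a hydrogen-oxygen bond breaks, a carbon-oxygen single bond becomes a double bond and a carbon-oxygen double bond becomes a single bond; the other members are steps that start from two molecules, taken from a public data set and computed anew, that share this pattern. The sorting looks at the changing bonds and at which of them share an atom, at nothing beyond in the molecules; the members hold up to 10 non-hydrogen atoms.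

C7-C8 and O2-H4 are the two new bonds, and C3-C7 and O4-H4 are the two that break. One molecule is propargyl alcohol. Its C3 is a methylene carbon, with two hydrogens, bonded to the hydroxyl oxygen O4 and to the alkyne carbon C7. H4 is the hydroxyl hydrogen on O4. C7 is the inner carbon of the triple bond, and the other end of that triple bond bears a hydrogen.

The partner is methacrylic acid. Its carboxyl carbon C8 carries the carbonyl oxygen O2, a hydroxyl group and an isopropenyl group, which is a carbon with a methylene end and a methyl group.

In this one step H4 passes from O4 to O2, while the alkynyl fragment passes through C7 from C3 to C8. C3-O4 rises to a double bond, and C8-O2 drops to a single bond. At the saddle point the reacting atoms C3, O4, H4, O2, C8 and C7 form a ring of six atoms.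

Two molecules leave the step. C3 and O4 make up formaldehyde, and C8 now bears the ethynyl group, two hydroxyl groups and the isopropenyl group.

Electronic energies in the gas phase, barriers from the separated molecules; both levels on geometries from B3LYP-D3(BJ)/def2-SVP. This step's barrier reads 53.4 kcal/mol at B3LYP/def2-SVP and 46.5 kcal/mol at B3LYP-D3(BJ)/def2-SVP, a move by -6.9 kcal/mol. That move has a median of -6.4 kcal/mol in its class (119 steps computed alike) and runs from -8.1 kcal/mol to -5.0 kcal/mol in eight of ten: this step lies inside that span. The barrier at B3LYP-D3(BJ)/def2-SVP of a next step computed alike is estimated by its barrier at B3LYP/def2-SVP with the class's median added, give or take 1.7 kcal/mol: it held in eight of ten or more of these steps. Left as it stands, this step's 53.4 kcal/mol at B3LYP/def2-SVP lies 6.9 kcal/mol from its barrier at B3LYP-D3(BJ)/def2-SVP; the class's median added gives a sum of 47.0 kcal/mol, 0.5 kcal/mol away: within the allowance. This step belongs to the 119 steps counted.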